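`COC(=O)c1ccc([S@:5](=O)[O:3][CH2:4][C:9]#[CH:2])cc1`

The bonds to be made and broken, C2-S5 and C4-O3, stand in this reaction: `COC(=O)c1ccc([S@:5](=O)[O:3][CH2:4][C:9]#[CH:2])cc1>>COC(=O)c1ccc([S@@:5](=O)([CH:2]=[C:9]=[CH2:4])=[O:3])cc1`. As drawn, from left to right, this step is a [2,3] rearrangement of a propargyl sulfinate to an allenyl sulfone.

On the left stands the sulfinate. S5 carries a benzene ring, a doubly bonded oxygen that has no label, and O3, and the drawing gives S5 a configuration. The benzene ring is substituted at two para positions, with S5 on one and a methyl ester group on the other. O3 is joined by single bonds to S5 and to C4. C4 is a methylene carbon with two hydrogens, and it is joined to C9, which has no hydrogen and is triple-bonded to the terminal alkyne carbon C2, the bearer of one hydrogen.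

On the right stands the sulfone. S5 carries the benzene ring, two doubly bonded oxygens, one of them O3, and C2. C2 keeps its hydrogen and is double-bonded to C9, and C9 is double-bonded to C4, a methylene end. The three-carbon chain is an allene unit, attached to sulfur through C2.

C2-S5 is the new bond, and it joins the terminal carbon to sulfur. C4-O3 is lost. O3-S5 rises to a double bond. C9-C4 rises to a double bond. C2-C9 is triple on the left and double on the right. At the transition state S5, O3, C4, C9 and C2 form a ring of five atoms.

Both levels are run on one set of geometries, from B3LYP-D3(BJ)/def2-SVP; the comparison is of electronic energies in the gas phase; by reaction energy is meant the difference between the reactant and the product, each at its lowest located minimum. At M06-2X/def2-TZVP this step's reaction energy is -11.4 kcal/mol; at ωB97M-V/def2-TZVP it is -14.2 kcal/mol, a shift of -2.8 kcal/mol. For this class (78 counted steps), the shift has its median at -3.1 kcal/mol; -3.6 kcal/mol to -2.5 kcal/mol holds eight of ten; among those counted, this step lies inside that span. As to a further step of the class, take 3.1 kcal/mol off its reaction energy at M06-2X/def2-TZVP to estimate the one at ωB97M-V/def2-TZVP; 0.6 kcal/mol is the margin (how far that span reaches from its median); such a margin covers the move from one level to the other and says nothing of the error left at the second. This step by the rule: -11.4 kcal/mol less 3.1 kcal/mol comes to -14.5 kcal/mol; at ωB97M-V/def2-TZVP the calculation gives -14.2 kcal/mol; the difference, 0.3 kcal/mol, is inside the margin.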